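We put the step on the board: `Clc1ccc([C:9]#[N+:1][S-:5])cc1.CC(C)(C)[C:8]#[CH:2]>>CC(C)(C)[c:8]1[s:5][n:1][c:9](-c2ccc(Cl)cc2)[cH:2]1`. The forecaster pictured S5 and C9 as the two reactive ends of a dipole, with the alkyne as the dipolarophile. The step drawn here, read from left to right, is a 1,3-dipolar cycloaddition of a nitrile sulfide to an alkyne. Partner A is `[S-:5][N+:1]#[C:9]c1ccc(Cl)cc1`, which bears N1, S5 and C9, and partner B is `[CH:2]#[C:8]C(C)(C)C`, which bears C2 and C8. On the left, N1 sits between C9 and S5, and C9 carries the ring with the chlorine. C2 is the terminal carbon of the alkyne, and C8 carries the tert-butyl group. Two bonds form, C9-C2 and S5-C8. The product on the right holds a five-membered ring, and N1 is bonded there to both C9 and S5.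

The forecaster expected an asynchronous transition state, with C9-C2 considerably shorter than S5-C8. It reasoned that soft sulfur could tolerate a long contact to C8. The tert-butyl group on C8 and the large radius of sulfur should lengthen S5-C8 further. The forecaster judged the dipole reactive and unstable, with a small gap to the alkyne. The tert-butyl group at C8 should add to the barrier above the encounter complex, and aryl conjugation on the dipole should add a bit more. From these the forecaster inferred one figure for that barrier. The forecaster reasoned that a strongly exothermic ring closure should put the transition state early, with both forming bonds still long.

Now we open the calculation and take the questions in turn, geometry before energy. What does the saddle point look like? The calculation locates one with a single imaginary frequency of 353i cm-1, and along the path the bonds change in one stage. How long are the two contacts there? We begin at the carbon end of the new ring. The optimised structure has a C9-C2 distance of 2.25 Å at the transition state. The forecast of 2.25 Å for C9-C2 is exactly the calculated value and counts as a hit. Then we go to the sulfur end. There the same structure has an S5-C8 distance of 2.93 Å. The forecast of 2.60 Å for S5-C8 is 0.33 Å shorter than the calculated value. The path ends in a ring with a C9-C2 distance of 1.44 Å at the product end of the path and an S5-C8 distance of 1.74 Å. We also watch the motion that carries the saddle point forward. Of the stretching of the two forming bonds in the imaginary mode, C9-C2 makes up 80%, and of the stretching of the two forming bonds in the imaginary mode, S5-C8 makes up 20%.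

We turn from distances to electrons, and here charges are IAO charges and bond orders are Wiberg bond orders in the IAO basis, at B3LYP-D3(BJ)/def2-SVP. At the saddle point we find a C9-C2 bond order of 0.25 at the transition state and an S5-C8 bond order of 0.18. Next to these sit a C9-N1 bond order of 2.15 and a C2-C8 bond order of 2.62. C9-C2 has made 20% of its change in bond order, and S5-C8 has made 16% of its change in bond order. The two forming bonds have made 18% of their change in bond order on average, with a synchronicity of 0.87 at the transition state. As for its place on the path, the blind forecast that the transition state would be early holds: the transition state is early.

How does the charge sit between the two molecules at that point? The structure shows a net charge of 0.01 e on partner A at the transition state and a net charge of -0.01 e on partner B at the transition state. At the sulfur atom we compare S5 with a charge of -0.09 e at the reactant end of the path with S5 with a charge of 0.00 e at the transition state.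

Before we write any energy, we fix the convention: what follows is electronic energy at ωB97M-V/def2-TZVP on geometries from B3LYP-D3(BJ)/def2-SVP in the gas phase wherever nothing else is named, with each barrier counted from the complex of the two partners. We still have the frontier orbitals to write down. Partner A shows the HOMO of partner A at -5.8 eV at B3LYP-D3(BJ)/def2-SVP and the LUMO of partner A at -2.1 eV at B3LYP-D3(BJ)/def2-SVP. Partner B shows the HOMO of partner B at -7.3 eV at B3LYP-D3(BJ)/def2-SVP and the LUMO of partner B at 1.3 eV at B3LYP-D3(BJ)/def2-SVP. The gap from the HOMO of partner B to the LUMO of partner A at B3LYP-D3(BJ)/def2-SVP, 5.1 eV, is smaller than the gap from the HOMO of partner A to the LUMO of partner B at B3LYP-D3(BJ)/def2-SVP, 7.2 eV.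

What does the climb cost, and where does the cost come from? Let us draw two columns, one for each molecule, and a third for what their meeting gives back. The electronic distortion energy of partner B at B3LYP-D3(BJ)/def2-SVP in the gas phase, 8.2 kcal/mol, is smaller than that of partner A, 12.5 kcal/mol. The 12.5 kcal/mol of electronic energy to distort partner A, the 8.2 kcal/mol of electronic energy to distort partner B and the electronic interaction energy of -14.3 kcal/mol between them add up to the barrier of 6.4 kcal/mol in electronic energy above the separated molecules at B3LYP-D3(BJ)/def2-SVP in the gas phase.

And the whole step, from one end to the other? The path comes out with a reaction energy in electronic energy between the minima at the two ends of the path at ωB97M-V/def2-TZVP//B3LYP-D3(BJ)/def2-SVP in the gas phase that comes to -81.2 kcal/mol.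

That leaves the number we came to the board for, the climb from the complex. The calculation arrives at a barrier in electronic energy above the complex of the two partners at ωB97M-V/def2-TZVP//B3LYP-D3(BJ)/def2-SVP in the gas phase that comes to 17.1 kcal/mol. The blind forecast of 16.0 kcal/mol for the barrier in electronic energy above the complex of the two partners at ωB97M-V/def2-TZVP//B3LYP-D3(BJ)/def2-SVP in the gas phase lies 1.1 kcal/mol under the calculated value and counts as a hit.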